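Which atoms of this sulfilimine react, and what sits on them as the drawing has it?

Look at the groups around the reacting atoms in the whole reaction: `CC[S:7]([CH2:5][CH3:3])=[N:9]S(=O)(=O)c1c(F)c(F)c(F)c(F)c1F>>[CH2:3]=[CH2:5].CC[S:7][NH:9]S(=O)(=O)c1c(F)c(F)c(F)c(F)c1F`.

The step drawn here, read from left to right, is a syn elimination of a sulfilimine over five centres, the nitrogen taking the beta hydrogen, giving an alkene and a sulfenamide.

Take the sulfur to begin with. S7 carries two ethyl groups and a double bond to N9, and one of those ethyl groups takes part, the one labelled C5 and C3. Its methylene carbon, C5, is bonded to S7; its methyl carbon, C3, bears H3 among its three hydrogens. Beside S7, N9 carries one substituent: a sulfonyl group, whose sulfur holds two oxygens and a pentafluorophenyl group. That nitrogen has no hydrogen on the left of the arrow.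

Now the bonds. H3 passes from C3 to N9: H3-C3 breaks and the new bond H3-N9 forms. C5-S7 breaks in the same step. C3-C5, a single bond in the reactant, rises to a double bond, and those two carbons leave as ethylene, each with two hydrogens. In the sulfenamide, S7 is singly bonded to N9, which carries the former H3 and the sulfonyl group. The sulfur-nitrogen link is drawn double on the left of the arrow and single on the right.

The level is B3LYP-D3(BJ)/def2-SVP throughout, and the kind of energy is electronic; no structure was relaxed in a solvent model: each such model acts on the gas-phase geometries as they are; every barrier is taken from the reactant at its lowest located minimum.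

From the gas phase to a conductor-like polarizable continuum model of toluene this step's barrier goes from 23.7 kcal/mol to 26.2 kcal/mol; that makes a shift of +2.5 kcal/mol.

Taking the 95 counted steps of the class together, the same change of medium shifts the barrier by +1.9 kcal/mol in the median, and by +0.7 kcal/mol to +2.5 kcal/mol in eight of ten; this step is one of the counted; it lies at the upper edge of that span.

Turning to a further step of this class, add 1.9 kcal/mol to the value in the gas phase, and the result estimates that step's barrier in the conductor-like model of toluene; the margin on that is 1.2 kcal/mol (so far does the span reach from its median); that margin is on the change of medium alone; with 1.2 kcal/mol of margin on 1.9 kcal/mol, eight cases of ten share the sign of the shift, while its size runs from +0.7 kcal/mol to +2.5 kcal/mol: which way is settled, how far is not.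

With this step's own numbers the rule reads 23.7 kcal/mol plus 1.9 kcal/mol, or 25.6 kcal/mol, beside 26.2 kcal/mol computed in the conductor-like model of toluene; the gap, 0.6 kcal/mol, lies inside the margin; without the 1.9 kcal/mol of the rule the gap is 2.5 kcal/mol. B3LYP-D3(BJ)/def2-SVP puts this step's gas-phase barrier too low: on the same geometries ωB97M-V/def2-TZVP gives 35.1 kcal/mol.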